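`[BH3-:6][NH3+:5].N#Cc1cccc([C:1](C2CC2)=[O:7])c1`

Four bonds have to change on this board: H5-O7 and H6-C1 form, H5-N5 and B6-H6 break. C1-O7 drops to a single bond. We draw the reaction once, for the 3-cyanophenyl member: `[BH3-:6][NH3+:5].N#Cc1cccc([C:1](C2CC2)=[O:7])c1>>[BH2:6][NH2:5].N#Cc1cccc([C@@H:1](C2CC2)[OH:7])c1`. H6 leaves B6 and ends on C1, while H5 leaves N5 and ends on O7. One molecule of `[BH3-][NH3+]` hands two hydrogens to the ketone, and `BN` remains on one side, with the alcohol `N#Cc1cccc([C@H](O)C2CC2)c1` on the other.

Every ketone we draw carries a three-membered carbon ring and a phenyl ring. The reacting atoms are the same in each member, and the change sits on the phenyl ring bonded to C1. We can sort the members by place. The 2-chlorophenyl and 2-fluorophenyl members have a halogen on the ring carbon next to the one bonded to C1. The 4-fluorophenyl, 4-bromophenyl and 4-cyanophenyl members have their group on the ring carbon opposite that attachment. The 3-cyanophenyl member has its cyano group at the place in between, and the pentafluorophenyl member has fluorine on all five free ring carbons.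

Two questions stand on the board. How high is the barrier in each member? And which other quantity moves from member to member along with it?

For the energies, what follows is electronic energy at ωB97M-V/def2-TZVP on geometries from B3LYP-D3(BJ)/def2-SVP in the gas phase wherever nothing else is named, with each barrier counted from the separated molecules. Starting with the member we drew, the barrier in electronic energy above the separated molecules at ωB97M-V/def2-TZVP//B3LYP-D3(BJ)/def2-SVP in the gas phase for the 3-cyanophenyl member, 7.6 kcal/mol, is higher than that for the 2-chlorophenyl member, 6.5 kcal/mol. Beside the pentafluorophenyl ring we set the 4-fluorophenyl ring, and the barrier in electronic energy above the separated molecules at ωB97M-V/def2-TZVP//B3LYP-D3(BJ)/def2-SVP in the gas phase for the 4-fluorophenyl member, 8.9 kcal/mol, is higher than that for the pentafluorophenyl member, 7.0 kcal/mol. We write the 4-bromophenyl ring next to the 2-fluorophenyl ring, and the barrier in electronic energy above the separated molecules at ωB97M-V/def2-TZVP//B3LYP-D3(BJ)/def2-SVP in the gas phase for the 4-bromophenyl member, 8.3 kcal/mol, is higher than that for the 2-fluorophenyl member, 6.8 kcal/mol. One member remains, and here the calculation gives a barrier for the 4-cyanophenyl member of 7.3 kcal/mol in electronic energy above the separated molecules at ωB97M-V/def2-TZVP//B3LYP-D3(BJ)/def2-SVP in the gas phase. Over the seven members we are left with a range of 2.4 kcal/mol between the lowest and the highest value of the barrier in electronic energy above the separated molecules at ωB97M-V/def2-TZVP//B3LYP-D3(BJ)/def2-SVP in the gas phase in the series.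

Before we look at the saddle points, one definition: by bond order is meant the Wiberg bond order in the IAO basis, by charge the IAO charge, at B3LYP-D3(BJ)/def2-SVP. How far have the four bonds come at the top of the climb? We take two members to begin with, the 4-fluorophenyl and the 2-chlorophenyl. On average the four forming and breaking bonds stand at 40% of their change in bond order at the transition state of the 4-fluorophenyl member, and the transition state of the 4-fluorophenyl member is central. For the 2-chlorophenyl ring, on average the four forming and breaking bonds stand at 36% of their change in bond order at the transition state of the 2-chlorophenyl member, and the transition state of the 2-chlorophenyl member is early.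

Where does each bond stand in that second structure? Around H6, at the transition state of the 2-chlorophenyl member, B6-H6 and H6-C1 are about equally far along; around H5, at the transition state of the 2-chlorophenyl member, H5-O7 and H5-N5 are about equally far along. Across the two hydrogens, B6-H6 is further along than H5-O7 at the transition state of the 2-chlorophenyl member. How evenly do the bonds change? The calculation finds a synchronicity of 0.86 at the transition state of the 2-chlorophenyl member beside a synchronicity of 0.89 at the transition state of the 4-fluorophenyl member. And the breaking bond H5-N5? The optimised structures have H5-N5 at 1.14 Å at the transition state of the 2-chlorophenyl member and H5-N5 at 1.18 Å at the transition state of the 4-fluorophenyl member.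

Now the reaction energies, group by group. The 3-cyanophenyl ring comes with a reaction energy of -17.7 kcal/mol in electronic energy between the separate, relaxed molecules of the two sides at ωB97M-V/def2-TZVP//B3LYP-D3(BJ)/def2-SVP in the gas phase for the 3-cyanophenyl member. For the two halogens beside the attachment to C1, the calculation puts a reaction energy of -19.4 kcal/mol in electronic energy between the separate, relaxed molecules of the two sides at ωB97M-V/def2-TZVP//B3LYP-D3(BJ)/def2-SVP in the gas phase for the 2-chlorophenyl member next to a reaction energy of -18.6 kcal/mol in electronic energy between the separate, relaxed molecules of the two sides at ωB97M-V/def2-TZVP//B3LYP-D3(BJ)/def2-SVP in the gas phase for the 2-fluorophenyl member. The three groups opposite that attachment bring a reaction energy of -15.8 kcal/mol in electronic energy between the separate, relaxed molecules of the two sides at ωB97M-V/def2-TZVP//B3LYP-D3(BJ)/def2-SVP in the gas phase for the 4-fluorophenyl member, a reaction energy of -16.4 kcal/mol in electronic energy between the separate, relaxed molecules of the two sides at ωB97M-V/def2-TZVP//B3LYP-D3(BJ)/def2-SVP in the gas phase for the 4-bromophenyl member and a reaction energy of -17.4 kcal/mol in electronic energy between the separate, relaxed molecules of the two sides at ωB97M-V/def2-TZVP//B3LYP-D3(BJ)/def2-SVP in the gas phase for the 4-cyanophenyl member. The pentafluorophenyl ring stands at a reaction energy of -21.3 kcal/mol in electronic energy between the separate, relaxed molecules of the two sides at ωB97M-V/def2-TZVP//B3LYP-D3(BJ)/def2-SVP in the gas phase for the pentafluorophenyl member.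

Does the reaction energy go along with the barrier here?

Among the seven members, in most pairs that differ in both, the lower barrier in electronic energy above the separated molecules at ωB97M-V/def2-TZVP//B3LYP-D3(BJ)/def2-SVP in the gas phase goes with the lower reaction energy between the separate, relaxed molecules of the two sides.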